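Reading the groups off the drawing of `C[S:8][O:1][C@H:9](c1c(F)c(F)c(F)c(F)c1F)[C:4]#[CH:7]`: S8 carries a methyl group and is singly bonded to O1. O1 links S8 to C9. C9 is a stereocentre, and besides O1 it bears one hydrogen, a pentafluorophenyl ring and the alkyne carbon C4. That aryl ring has six carbons, with fluorine on all five free positions; its sixth carbon is the one bonded to C9. C4 is triple-bonded to C7, and C7 is the alkyne end, carrying one hydrogen. The product is `C[S@@:8]([CH:7]=[C:4]=[CH:9]c1c(F)c(F)c(F)c(F)c1F)=[O:1]`. As drawn, from left to right, this step is a [2,3]-sigmatropic rearrangement of a propargylic sulfenate to an allenyl sulfoxide.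

Five bonds change, all among the atoms S8, O1, C9, C4 and C7. In the reactant these atoms make an open chain in that order, with S8 and C7 at its two ends. C7-S8 is the new bond, and it joins those ends. C9-O1 breaks, which leaves O1 attached to sulfur alone. The other three bonds change order. C4-C9, single as drawn, rises to a double bond. C7-C4 drops from a triple bond to a double bond. O1-S8 rises to a double bond. New in the product are the allene C7, C4, C9, with C4 at its centre, and the sulfoxide at S8, which now bears the methyl group, O1 and C7 and is a stereocentre as drawn. At the saddle point the reacting atoms form a ring of five atoms.

Gas phase, electronic energies, barriers from the reactant at its lowest located minimum; the geometries come from B3LYP-D3(BJ)/def2-SVP. This step's barrier is 17.8 kcal/mol at B3LYP/def2-SVP and 15.7 kcal/mol at B3LYP-D3(BJ)/def2-SVP: it moves by -2.1 kcal/mol. For that change the class's median is -2.3 kcal/mol over 42 steps computed alike; eight of ten lie between -4.0 kcal/mol and -0.5 kcal/mol; this step lies inside that span. In eight of ten or more of these steps the class's median, added to the barrier at B3LYP/def2-SVP, gave the barrier at B3LYP-D3(BJ)/def2-SVP to within 1.8 kcal/mol: on a next step of the class computed alike allow for that much. For this step too the sum came within the allowance: 15.5 kcal/mol, 0.2 kcal/mol from its barrier at B3LYP-D3(BJ)/def2-SVP; without the median added the miss is 2.1 kcal/mol; this step is itself among the 42 steps counted.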